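The 1,3-dioxolan-2-yl member: `O=[C:3]=[CH:8]Br.C1COC([CH:9]=[O:2])O1>>O=[C:3]1[C@H:8](Br)[C@H:9](C2OCCO2)[O:2]1`. The difluoromethyl member: `O=[C:3]=[CH:8]Br.FC(F)[CH:9]=[O:2]>>O=[C:3]1[C@H:8](Br)[C@H:9](C(F)F)[O:2]1`.

Taken from left to right as drawn, the one reaction is a [2+2] cycloaddition of a ketene with a carbonyl compound to a beta-lactone and so is the other.

Both members start from the same ketene: bromine on C8, and C3 double-bonded to C8 and to an oxygen. Its partner on the left-hand side is an aldehyde in each case, with C9 double-bonded to O2 and carrying one hydrogen. The right-hand side is one molecule each time, a beta-lactone built on a four-membered ring. Going round that ring: C3, C8, C9, O2, back to C3. New on the right-hand side are C8-C9 and C3-O2. No pair of bonded atoms on the left-hand side comes apart, but C8-C3 drops to a single bond, and C9-O2 drops to a single bond.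

The one thing changed is the group on C9. In the 1,3-dioxolan-2-yl member it is a five-membered ring of three carbons and two oxygens, joined through the carbon between the two oxygens. In the difluoromethyl member it is one carbon bearing two fluorines and a hydrogen. Either way the group sits directly on C9, an atom whose bonds change: on the aldehyde carbon on the left-hand side, and on the ring carbon bonded to O2 and C8 on the right-hand side.

A reaction energy is, for both members, the difference between the separate, relaxed molecules of the two sides, left-hand side subtracted from right-hand side; in the solvent model no structure is relaxed again: reactants and products stand as optimised in the gas phase; two reaction energies within 1.0 kcal/mol of each other are too close to call; otherwise the more negative one is named as the lower; the reaction energies compared are electronic ones, from the single level B3LYP-D3(BJ)/def2-SVP. For the reaction energy in the gas phase the calculation returns -40.3 kcal/mol for the 1,3-dioxolan-2-yl member and -38.9 kcal/mol for the difluoromethyl member; the 1,3-dioxolan-2-yl member's reaction energy is the lower of the two, by 1.4 kcal/mol. In a conductor-like polarizable continuum model of acetonitrile the reaction energy of the 1,3-dioxolan-2-yl member is -40.5 kcal/mol and that of the difluoromethyl member -40.3 kcal/mol: a difference of 0.2 kcal/mol, too close to call. The difference, the difluoromethyl member's reaction energy less the 1,3-dioxolan-2-yl member's, is what a formal exchange would cost or give: the difluoromethyl member's reaction forwards together with the 1,3-dioxolan-2-yl member's backwards. Putting the conductor-like model of acetonitrile in place of the gas phase shifts the 1,3-dioxolan-2-yl member's reaction energy by -0.2 kcal/mol and the difluoromethyl member's by -1.4 kcal/mol; the difference between the two changes by 1.2 kcal/mol, from +1.4 kcal/mol to +0.2 kcal/mol. Within the class (461 counted pairs from 357 reactions), signs aside, the median is 0.5 kcal/mol for a reaction energy's shift and 0.3 kcal/mol for a difference's change, and 0.8 kcal/mol bounds the change in eight pairs out of ten; ranking is possible in the gas phase for 393 pairs: in the conductor-like model of acetonitrile the ranking comes out the same in 383, opposite in none, too close to call in 10; that count includes this pair. If the pair is a new one of this class, estimate the difference in the conductor-like model of acetonitrile by the one in the gas phase; eight times out of ten the two lie within 0.8 kcal/mol; the ranking is kept in 383 of 393 ranked pairs; one reaction energy alone shifts by 0.5 kcal/mol in the median, more than the 0.3 kcal/mol of a difference but short of double; agreement between the two settings is counted; the accuracy of the continuum model is a separate matter. The rule, applied to this pair, misses by 1.2 kcal/mol, outside the 0.8 kcal/mol allowed; the 1,3-dioxolan-2-yl member lies lower in the gas phase, while in the conductor-like model of acetonitrile no lower member can be named.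

How often such an estimate holds was counted on some computed cases of the class; for further cases it may hold less often.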